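The nitrone `C1CC1[N+:6](=[CH2:2])[O-:8]` has three atoms in its reacting unit: the methylene end C2, the nitrogen N6 and the oxygen O8. N6 carries a cyclopropyl group and a formal positive charge, O8 carries a formal negative charge, and C2 bears hydrogen atoms alone. The alkyne `c1cc([C:5]#[CH:3])co1` has a furan ring on C5, and its other end, C3, carries a single hydrogen atom. Either end of the nitrone can meet either end of the triple bond, and two pairings exist. On the substituted carbon at carbon path, C2-C5 and O8-C3 form, as drawn in `C1CC1[N+:6](=[CH2:2])[O-:8].c1cc([C:5]#[CH:3])co1>>c1cc([C:5]2=[CH:3][O:8][N:6](C3CC3)[CH2:2]2)co1`. On the substituted carbon at oxygen path, C2-C3 and O8-C5 form, as drawn in `C1CC1[N+:6](=[CH2:2])[O-:8].c1cc([C:5]#[CH:3])co1>>c1cc([C:5]2=[CH:3][CH2:2][N:6](C3CC3)[O:8]2)co1`. On both paths C2-N6 drops to a single bond and C3-C5 drops from a triple to a double bond. Both products hold a five-membered ring in which N6 and O8 stay bonded. The furan ring ends up on the carbon bonded to C2 in `[CH:3]1=[C:5](c2ccoc2)[CH2:2][N:6](C2CC2)[O:8]1` and on the carbon bonded to O8 in `C1=C(c2ccoc2)ON(C2CC2)C1`.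

The forecaster mistook C2 for the nucleophilic end, which in a nitrone is the oxygen, and reasoned that C2 would prefer to reach the bare carbon C3 over the carbon with the furan ring. The forecaster argued that the accepting orbital coefficient of the alkyne would be larger on C3, and that O8 would then close onto C5. The forecaster reasoned that the furan ring would stabilise partial positive character at C5 as the oxygen came in. On the same view of C2, the forecaster thought that the other pairing would suffer an electronic mismatch, with C2 forced onto the substituted carbon. The forecaster expected that the substituted carbon at oxygen path would have the lower barrier. The forecaster reasoned that the furan ring would be a mild perturbation and that the cyclopropyl group would be remote from the alkyne, and it guessed a gap between the barriers on that footing.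

Energies are given in electronic energy at ωB97M-V/def2-TZVP//B3LYP-D3(BJ)/def2-SVP in the gas phase and a barrier is counted from the separated molecules, unless something else is named. The blind forecast that the substituted carbon at oxygen path would have the lower barrier holds: the barrier in electronic energy above the separated molecules at ωB97M-V/def2-TZVP//B3LYP-D3(BJ)/def2-SVP in the gas phase on the substituted carbon at oxygen path, 11.9 kcal/mol, is lower than that on the substituted carbon at carbon path, 15.4 kcal/mol. As for the size of the gap, the blind forecast of 2.0 kcal/mol for the gap by which the substituted carbon at oxygen path would lie below the other, both barriers taken in electronic energy above the separated molecules at ωB97M-V/def2-TZVP//B3LYP-D3(BJ)/def2-SVP in the gas phase, came out 1.5 kcal/mol too small, which counts as a hit.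

By bond order is meant the Wiberg bond order in the IAO basis, by charge the IAO charge, at B3LYP-D3(BJ)/def2-SVP. How far have the new bonds come at each transition state? The transition state is early in both paths. C2-C5 stands at 34% of its change in bond order at the transition state of the substituted carbon at carbon path, and O8-C3 stands at 31% of its change in bond order. At the transition state of the substituted carbon at carbon path, C2-C5 and O8-C3 are about equally far along. On the other path, C2-C3 stands at 38% of its change in bond order at the transition state of the substituted carbon at oxygen path, and O8-C5 stands at 26% of its change in bond order.

Placing the two saddle points on one scale, the barrier in electronic energy above the separated molecules at ωB97M-V/def2-TZVP//B3LYP-D3(BJ)/def2-SVP in the gas phase of the substituted carbon at carbon path lies 3.5 kcal/mol above that of the substituted carbon at oxygen path. Between the two rivals, the substituted carbon at oxygen path is favoured over the substituted carbon at carbon path, of the paths computed.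

The charges at the two transition states come next. At the nitrone carbon, the charge on C2 at the transition state of the substituted carbon at oxygen path, -0.18 e, and that at the transition state of the substituted carbon at carbon path, -0.19 e, are about the same. At the nitrone oxygen, the charge on O8 at the transition state of the substituted carbon at carbon path, -0.42 e, is more positive than that at the transition state of the substituted carbon at oxygen path, -0.46 e.

Beyond the saddle points lie the two ring products, and the reaction energy in electronic energy between the separate, relaxed molecules of the two sides at ωB97M-V/def2-TZVP//B3LYP-D3(BJ)/def2-SVP in the gas phase on the substituted carbon at oxygen path, -52.6 kcal/mol, is lower than that on the substituted carbon at carbon path, -50.8 kcal/mol. For the method of the geometries, the barrier in electronic energy above the separated molecules at B3LYP-D3(BJ)/def2-SVP in the gas phase on the substituted carbon at carbon path, 10.8 kcal/mol, is higher than that on the substituted carbon at oxygen path, 6.7 kcal/mol.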